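The bonds to be made and broken can be read straight from the labels in this reaction: `CC[C@H:9](COC)[C:8](=O)[N:2]=[N+:5]=[N-:4]>>CC[C@H:9](COC)[N:2]=[C:8]=O.[N:5]#[N:4]`. Two bonds break, C9-C8 and N2-N5, and one forms, C9-N2. So C9, the carbon that carries the ethyl group and the methoxymethyl group, moves from C8 to N2. What about the atoms that stay bonded? C8-N2 rises to a double bond. N5 and N4 leave as `[N:5]#[N:4]`, and N5-N4, drawn double on the left, is a triple bond on the right. The step drawn here, read from left to right, is a Curtius rearrangement.

What do you want to know about this step? How high is its barrier, and how much energy separates its two sides? And how far does each of those numbers differ from level to level? The saddle point and the minima on both sides were optimised at B3LYP-D3(BJ)/def2-SVP, and every other level you meet today is a single point on those structures.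

One word on the energies: what follows is electronic energy at B3LYP-D3(BJ)/def2-SVP in the gas phase wherever nothing else is named, with each barrier counted from the reactant at its lowest located minimum. How high, then? The calculation puts this step at a 34.7 kcal/mol barrier in electronic energy above the reactant at its lowest located minimum at B3LYP-D3(BJ)/def2-SVP in the gas phase. Between the two sides you find a reaction energy of -46.3 kcal/mol in electronic energy between the separate, relaxed molecules of the two sides at B3LYP-D3(BJ)/def2-SVP in the gas phase.

Now keep the structures and change the basis set: the next level is B3LYP-D3(BJ)/def2-TZVP. For the step you now get a 29.6 kcal/mol barrier in electronic energy above the reactant at its lowest located minimum at B3LYP-D3(BJ)/def2-TZVP//B3LYP-D3(BJ)/def2-SVP in the gas phase. Across the two sides there stands a reaction energy of -50.4 kcal/mol in electronic energy between the separate, relaxed molecules of the two sides at B3LYP-D3(BJ)/def2-TZVP//B3LYP-D3(BJ)/def2-SVP in the gas phase. Going from B3LYP-D3(BJ)/def2-SVP to B3LYP-D3(BJ)/def2-TZVP//B3LYP-D3(BJ)/def2-SVP, in electronic energy in the gas phase, lowers the barrier, counted from the reactant at its lowest located minimum, by 5.1 kcal/mol.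

What if the basis set stays and the density functional is a different one? Here the calculation has a 27.5 kcal/mol barrier in electronic energy above the reactant at its lowest located minimum at ωB97M-V/def2-TZVP//B3LYP-D3(BJ)/def2-SVP in the gas phase. The two sides come out with a reaction energy of -54.8 kcal/mol in electronic energy between the separate, relaxed molecules of the two sides at ωB97M-V/def2-TZVP//B3LYP-D3(BJ)/def2-SVP in the gas phase. Going from B3LYP-D3(BJ)/def2-SVP to ωB97M-V/def2-TZVP//B3LYP-D3(BJ)/def2-SVP, in electronic energy in the gas phase, lowers the barrier, counted from the reactant at its lowest located minimum, by 7.2 kcal/mol.

One level remains, which returns to the basis set of the optimisation with a third density functional. What does it give you? You have a 37.6 kcal/mol barrier in electronic energy above the reactant at its lowest located minimum at ωB97X-D/def2-SVP//B3LYP-D3(BJ)/def2-SVP in the gas phase. For the two sides, there is a reaction energy of -48.3 kcal/mol in electronic energy between the separate, relaxed molecules of the two sides at ωB97X-D/def2-SVP//B3LYP-D3(BJ)/def2-SVP in the gas phase. Going from B3LYP-D3(BJ)/def2-SVP to ωB97X-D/def2-SVP//B3LYP-D3(BJ)/def2-SVP, in electronic energy in the gas phase, raises the barrier, counted from the reactant at its lowest located minimum, by 2.9 kcal/mol.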